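At the reactant end of the path stand the ylide `C=C/[CH:7]=[N+:2](/C)[CH2-:1]` and the alkyne `C[C:3]#[C:4]c1ccco1`. Drawn as a whole, the step reads `C=C/[CH:7]=[N+:2](/C)[CH2-:1].C[C:3]#[C:4]c1ccco1>>C=C[C@H:7]1[N:2](C)[CH2:1][C:3](C)=[C:4]1c1ccco1`. As drawn, from left to right, this step is a 1,3-dipolar cycloaddition of an azomethine ylide to an alkyne.

The backbone of the ylide runs C7, N2, C1. C7 bears a vinyl group and a hydrogen and is doubly bonded to N2. N2 bears a methyl group and is singly bonded to C1, a methylene end. In the alkyne, C3 and C4 are joined by a triple bond; C3 bears a methyl group and C4 a furan ring.

Two bonds form. C7-C4 joins the carbon with the vinyl group to the carbon with the furan ring, and C1-C3 joins the methylene end to the carbon with the methyl group. The two ends of the ylide meet the two carbons of the alkyne, so a new ring of five atoms closes: C7, N2, C1, C3 and C4. In that ring C7-N2 drops to a single bond, and C4-C3 is drawn as a double bond.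

Distances and energies come next. Here the level is B3LYP-D3(BJ)/def2-SVP in the gas phase, energies are told in electronic energy and a barrier is measured from the complex of the two partners, save where something else is named. By bond order is meant the Wiberg bond order in the IAO basis, by charge the IAO charge. How far apart do C7 and C4, and C1 and C3, stand near the reactant end?  Once 2% of the stretch of the path in which the bonds change lies behind, the electronic energy at B3LYP-D3(BJ)/def2-SVP in the gas phase has come to 3.3 kcal/mol above the complex of the two partners; C7-C4 measures 2.94 Å (bond order 0.04), C1-C3 measures 2.64 Å (0.10).

Where on the path does the transition state lie? The transition state comes at 18% of the stretch of the path in which the bonds change. The calculation gives a barrier of 5.1 kcal/mol at B3LYP-D3(BJ)/def2-SVP in the gas phase, in electronic energy, above the complex of the two partners for that saddle point. Beside it stands a barrier of 7.5 kcal/mol at ωB97M-V/def2-TZVP//B3LYP-D3(BJ)/def2-SVP in the gas phase, in electronic energy, above the complex of the two partners.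

How far have the two forming bonds come at the transition state? At the transition state the two forming bonds stand, on average, at 18% of their change in bond order; under 40% counts as early and over 60% as late, so it is early; the per cent of the stretch measures something else, the place on the way. Which of C7-C4 and C1-C3 has come further there? At the transition state, C7-C4 is less advanced than C1-C3.

Do C7-C4 and C1-C3 change together, or one after the other? Along the path C1-C3 changes before C7-C4. C1-C3 reaches half of its change at 29% of the stretch of the path in which the bonds change, and C7-C4 reaches half of its change at 68% of that stretch. The path runs in two stages through a single transition state, with no minimum between them.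

Look again at C7 with C4 and at C1 with C3, the atoms of the two new bonds. Once 74% of the stretch of the path in which the bonds change lies behind, the electronic energy at B3LYP-D3(BJ)/def2-SVP in the gas phase has come to 25.2 kcal/mol below the complex of the two partners; C7-C4 measures 2.03 Å (bond order 0.60), C1-C3 measures 1.56 Å (0.94).

The point at 74% of that stretch is not the path's end: its energy stands 42.4 kcal/mol above the minimum at the product end of the path. The step comes out with a -67.6 kcal/mol reaction energy at B3LYP-D3(BJ)/def2-SVP in the gas phase, in electronic energy, between the minima at the two ends of the path.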